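Look at the board, all of you: `CC(=O)/[CH:2]=[N+:9](\C)[CH2-:7].N#C/[CH:5]=[CH:6]\C#N>>CC(=O)[C@H:2]1[N:9](C)[CH2:7][C@H:6](C#N)[C@@H:5]1C#N`. What has to break here, and what has to be made? No bond has to break outright: C5-C6 and C2-N9 each drop to a single bond. Two bonds form, C2-C5 and C7-C6, and each is a new bond between carbons. The step drawn here, read from left to right, is a 1,3-dipolar cycloaddition of an azomethine ylide to an alkene.

Now read the partners one at a time. Which is the ylide? It is `CC(=O)/[CH:2]=[N+:9](\C)[CH2-:7]`, and you can read off its three reacting atoms in a row: C2, N9, C7. N9 carries the formal positive charge and a methyl group, and it is joined by a double bond to C2. C7 is a methylene end and carries the formal negative charge. What sits on C2? One hydrogen and an acetyl group, with its carbonyl carbon bonded directly to C2.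

The alkene is `N#C/[CH:5]=[CH:6]\C#N`. C5 and C6 each carry one hydrogen and one cyano group, and you see the two cyano groups drawn cis across the double bond. Is there anything to tell its two carbons apart? They bear the same groups, and the labels do the telling: C5 is the carbon that meets C2, C6 the carbon that meets C7.

Where does that leave you? Look at the product, `CC(=O)[C@H:2]1[N:9](C)[CH2:7][C@H:6](C#N)[C@@H:5]1C#N`. It holds a five-membered ring with one nitrogen in it, a pyrrolidine. Walk round that ring and you pass N9, C2, C5, C6 and C7, then N9 again. N9 is now a neutral ring nitrogen that still bears its methyl group. The acetyl group stays on C2, and each cyano group stays on its own carbon, C5 or C6. C7 is a ring methylene carbon, bonded to N9 and C6. The formal charges of the ylide are gone. How do the two partners meet on this path? The transition state here has the exo shape, and in it the acetyl carbonyl group is s-cis to the C2-N9 double bond.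

Counted from the complex of the two partners, the energies are electronic, at B3LYP-D3(BJ)/def2-SVP in the gas phase; how far a bond has come is measured by the share made of its change in Wiberg bond order from end to end of the path. 1.4 kcal/mol up to the saddle point, -35.8 kcal/mol from end to end of the path. The saddle point has C2-C5 at 2.46 Å (bond order 0.24) and C7-C6 at 2.33 Å (bond order 0.30). 21%: so far, on the mean, the two forming bonds have come at the saddle point; over 258 steps of the class, computed alike, the median is 27%, and the middle eight tenths run from 20% to 30%: this step lies at the lower edge of that span, within a point of its end. These steps split at their median reaction energy, -43.0 kcal/mol: the more downhill half has its saddle points at a median of 26%, the other half at 27%: within a point of each other: in this class the two halves do not part; this step is of the less downhill half. Three classes, computed alike and ordered by their median reaction energies, each with that median and, behind it, the median of how far the bonds have come at its saddle points: this step's own class, 258 steps: -43.0 kcal/mol, 27%; 32 steps of the kind a cycloreversion of a primary ozonide to a carbonyl oxide and a carbonyl compound: -10.1 kcal/mol, 54%; 408 steps of the kind a cheletropic loss of sulfur dioxide from a 3-sulfolene to a diene: +1.1 kcal/mol, 54%. In this step's class the bonds have come within 7 points of the class's median in eight of ten or more of the steps: so much to allow for on a next step of the class. For steps much like this one the more reliable ωB97M-V/def2-TZVP puts the reaction energy about 12 kcal/mol lower than B3LYP-D3(BJ)/def2-SVP does, which would make it about -48 kcal/mol for this step. At ωB97M-V/def2-TZVP the median reaction energy for this step's class would be about -52 kcal/mol in place of -43.0 kcal/mol. At ωB97M-V/def2-TZVP the median reaction energy for the cheletropic loss of sulfur dioxide from a 3-sulfolene to a diene would be about +14 kcal/mol in place of +1.1 kcal/mol.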